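`Cl/[CH:2]=[CH:6]\[CH:4]=[CH2:3].NC(=O)[CH:9]=[CH2:1]`

Look at the ring of atoms in which the bonds change: C1, C3, C4, C6, C2 and C9, six reacting atoms that make up the ring at the saddle point. You have two partners. The diene `Cl/[CH:2]=[CH:6]\[CH:4]=[CH2:3]` carries its chlorine on C2 and ends in the methylene carbon C3. The alkene `NC(=O)[CH:9]=[CH2:1]` carries the amide group on C9 and ends in the methylene carbon C1.

What must happen to reach `NC(=O)[C@H:9]1[C@@H:2](Cl)[CH:6]=[CH:4][CH2:3][CH2:1]1`? Two new bonds appear: C3-C1 forms and C2-C9 forms. Inside the diene, C3-C4 drops to a single bond, C6-C2 drops to a single bond, and C4-C6 rises to a double bond. In the alkene, C1-C9 drops to a single bond. The product is a cyclohexene in which the carbon with the chlorine and the carbon with the amide group are neighbours. The calculation locates the transition state with the diene s-cis and in the exo arrangement, and its geometry was optimised at B3LYP-D3(BJ)/def2-SVP in the gas phase, as were the minima on both sides.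

Now you can ask the questions that the drawing leaves open. How high is the barrier at the geometry's own level? What do the other two levels give as single points on those same optimised structures? And how far does each number stand from the first?

A word on conventions before any energy: what follows is electronic energy at B3LYP-D3(BJ)/def2-SVP in the gas phase wherever nothing else is named, with each barrier counted from the separated molecules.

Take the barriers one level after another: on the geometries optimised at B3LYP-D3(BJ)/def2-SVP, the saddle point's and those of the minima on both sides, the barrier in electronic energy above the separated molecules in the gas phase comes to 18.3 kcal/mol at B3LYP-D3(BJ)/def2-SVP, 21.6 kcal/mol at M06-2X/6-31G(d) and 25.8 kcal/mol at ωB97M-V/def2-TZVP.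

What about the reaction energy? At the geometry's own level the step comes with a reaction energy of -47.0 kcal/mol in electronic energy between the separate, relaxed molecules of the two sides at B3LYP-D3(BJ)/def2-SVP in the gas phase. The second level yields a reaction energy of -51.3 kcal/mol in electronic energy between the separate, relaxed molecules of the two sides at M06-2X/6-31G(d)//B3LYP-D3(BJ)/def2-SVP in the gas phase. For the third you find a reaction energy of -46.5 kcal/mol in electronic energy between the separate, relaxed molecules of the two sides at ωB97M-V/def2-TZVP//B3LYP-D3(BJ)/def2-SVP in the gas phase.

Now the shifts of the barrier, in the same order of levels. In electronic energy in the gas phase, the change from B3LYP-D3(BJ)/def2-SVP to M06-2X/6-31G(d)//B3LYP-D3(BJ)/def2-SVP raises the barrier, counted from the separated molecules, by 3.3 kcal/mol. In electronic energy in the gas phase, the change from B3LYP-D3(BJ)/def2-SVP to ωB97M-V/def2-TZVP//B3LYP-D3(BJ)/def2-SVP raises the barrier, counted from the separated molecules, by 7.4 kcal/mol.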